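`FC(F)(F)[C:3]#[N+:8][S-:9].CS[CH:2]=[CH2:4]`

The trifluoromethyl group sits on C3 of the nitrile sulfide, and the methylthio group sits on C2 of the vinyl sulfide: `FC(F)(F)[C:3]#[N+:8][S-:9].CS[CH:2]=[CH2:4]>>CS[C@@H:2]1[C:3](C(F)(F)F)=[N:8][S:9][CH2:4]1`. Take the partners one at a time. In `FC(F)(F)[C:3]#[N+:8][S-:9]` the chain runs from C3 through N8 to S9. C3 is joined to N8 by a triple bond, N8 carries a formal plus charge, and S9 carries a formal minus charge and has nothing else on it. C3 bears no hydrogen; its one substituent is the trifluoromethyl group, with three fluorines on a carbon outside the chain. In `[CH2:4]=[CH:2]SC` the double bond joins C2 and C4. C2 holds one hydrogen and the methylthio group, whose sulfur links C2 to a methyl group. C4 is a terminal methylene with two hydrogens. So each partner offers two ends: C3 and S9 on one side, C2 and C4 on the other. Those ends can pair up in two ways. The drawn product shows which pairing this step takes: C3-C2 forms and S9-C4 forms, so the carbon of the chain meets the substituted alkene carbon and the sulfur meets the methylene. In the same step C3-N8 drops to a double bond and C2-C4 drops to a single bond. The product `CS[C@H:2]1[CH2:4][S:9][N:8]=[C:3]1C(F)(F)F` is a five-membered ring with no formal charges. Walking round it: S9 is bonded to N8, N8 is double-bonded to C3, C3 is bonded to C2, C2 is bonded to C4, and C4 closes back onto S9. The two substituents end up on neighbouring ring carbons, the trifluoromethyl group on C3 and the methylthio group on C2, which is a stereocentre as drawn. The product holds two sulfur atoms: S9 in the ring, and the methylthio sulfur outside it. Energies are electronic, at B3LYP-D3(BJ)/def2-SVP; the barrier is counted from the complex of the two partners; each number in a solvent rests on single points at the gas-phase geometries and is set against the gas phase; 0.5 kcal/mol or less counts as about the same. For this ring closure the calculation gives a barrier of 9.4 kcal/mol in the gas phase. With the conductor-like model, acetonitrile raises the barrier by 0.4 kcal/mol; toluene raises it by 0.2 kcal/mol: both count as about the same as in the gas phase. With SMD, acetonitrile raises the barrier by 0.6 kcal/mol; toluene raises it by 0.4 kcal/mol: the second counts as about the same as in the gas phase. The conductor-like model and SMD lie within 0.5 kcal/mol of each other in the barrier, for each solvent. Charges are IAO charges. The labelled atoms are C3, N8 and S9 of the nitrile sulfide with C2 and C4 of the vinyl sulfide: C3-C2 and S9-C4 form, C3-N8 drops to a double bond, and C2-C4 drops to a single bond. The labelled atoms bear 0.12 e more charge, whatever its sign, at the transition state than at the reactant end of the path. Take 100 steps computed alike whose labelled atoms bear over 0.10 e more charge, signs aside, at the transition state: acetonitrile in the conductor-like model lowers the barrier in 62 of them, leaves it about the same in 21 and raises it in 17; this step is among the 21 with about the same barrier; in SMD acetonitrile raises this step's barrier.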